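Exam question: for the step `[CH2:2]=[O+:8][O-:9].CN(C)C(=O)[C:6](C)=[CH2:5]>>CN(C)C(=O)[C@@:6]1(C)[CH2:2][O:8][O:9][CH2:5]1`, how long are the two forming bonds at the transition state, how high is the barrier, and how far have the bonds come at that point?

The forecaster reasoned that the terminal oxygen O9 should be the nucleophilic end of the dipole and should seek the electrophilic methylene carbon C5. As drawn, from left to right, this step is a 1,3-dipolar cycloaddition of a carbonyl oxide to an alkene. Partner A is `[CH2:2]=[O+:8][O-:9]`, which bears C2, O8 and O9, and partner B is `[CH2:5]=[C:6](C)C(=O)N(C)C`, which bears C5 and C6.

The drawn structures fix the bookkeeping. Two bonds must form, C2-C6 and O9-C5. In partner A, O8 bears the formal positive charge and O9 the formal negative one. In partner B, C6 bears the methyl group and the dimethylamide group, and C5 is the methylene end of the double bond. The product `CN(C)C(=O)C1(C)COOC1` holds a five-membered ring with two adjacent oxygen atoms. The transition state treated here is the exo one, with the amide carbonyl group s-trans to the reacting C6-C5 double bond.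

The forecaster expected O9-C5 to be the shorter of the two forming bonds at the transition state. It reasoned that C2-C6 should stay long because C6 carries two groups and is becoming a quaternary centre. For the barrier, the forecaster argued that the new carbon-carbon and carbon-oxygen bonds would be far stronger than the lost pi bonds. It also expected the electron-poor alkene to be a good partner for the nucleophilic oxygen. The substitution at C6 and the lost conjugation of the alkene with the amide should add some cost, the forecaster thought. It concluded that the barrier should be low and that the transition state should be early, with both forming bonds still long.

The geometry of the saddle point comes next, beginning with the carbon-carbon contact. The optimised structure has C2-C6 at 2.38 Å at the transition state, and the product carries C2-C6 at 1.55 Å at the product end of the path. The blind forecast of 2.45 Å for C2-C6 at the transition state was 0.07 Å too long, which counts as a hit.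

The carbon-oxygen contact is the second distance to read. Here the calculation has O9-C5 at 2.28 Å, and the ring closes with O9-C5 at 1.42 Å at the product end of the path. The blind forecast of 2.05 Å for O9-C5 at the transition state was 0.23 Å too short.

The question of height needs a convention, and unless something else is named, an energy here is an electronic energy at ωB97M-V/def2-TZVP on geometries from B3LYP-D3(BJ)/def2-SVP in the gas phase, and a barrier is counted from the separated molecules. Two countings of the barrier are available. Starting from the bound pair, the saddle point stands at a barrier of 6.1 kcal/mol in electronic energy above the complex of the two partners at ωB97M-V/def2-TZVP//B3LYP-D3(BJ)/def2-SVP in the gas phase. The second counting comes out as a barrier of -3.0 kcal/mol in electronic energy above the separated molecules at ωB97M-V/def2-TZVP//B3LYP-D3(BJ)/def2-SVP in the gas phase. The blind forecast of 6.5 kcal/mol for the barrier in electronic energy above the separated molecules at ωB97M-V/def2-TZVP//B3LYP-D3(BJ)/def2-SVP in the gas phase was 9.5 kcal/mol too high. The minus sign means that the saddle point lies below the separated molecules, which first bind to a complex 9.1 kcal/mol below them.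

Over the whole step, the computed balance is a -67.0 kcal/mol reaction energy in electronic energy between the separate, relaxed molecules of the two sides at ωB97M-V/def2-TZVP//B3LYP-D3(BJ)/def2-SVP in the gas phase.

What does reaching the saddle point ask of each partner? In the calculation, the electronic distortion energy of partner A at B3LYP-D3(BJ)/def2-SVP in the gas phase, 4.8 kcal/mol, and that of partner B, 5.1 kcal/mol, are about the same. Set against these costs stands an electronic interaction energy of -15.8 kcal/mol between the two distorted partners at the transition state at B3LYP-D3(BJ)/def2-SVP in the gas phase. As for the frontier orbitals, the gap from the HOMO of partner A to the LUMO of partner B at B3LYP-D3(BJ)/def2-SVP, 6.2 eV, is larger than the gap from the HOMO of partner B to the LUMO of partner A at B3LYP-D3(BJ)/def2-SVP, 4.0 eV.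

The last question is how far the bonds have come. The bond orders are of Wiberg's kind, in the IAO basis, at B3LYP-D3(BJ)/def2-SVP. For the forming pair, the bond order of C2-C6 at the transition state, 0.23, and that of O9-C5, 0.25, are about the same. The two bonds of the partners that lose order carry a C2-O8 bond order of 1.42 at the transition state and a C6-C5 bond order of 1.62. Measured as progress, C2-C6 has covered 22% of the way to its product bond order, and O9-C5 has covered 24% of the way to its product bond order. O9-C5 and C2-C6 are about equally far along at the transition state. The two forming bonds have made 23% of their change in bond order on average at the transition state. Along the path the bonds change in one stage. The blind forecast that the transition state would be early holds: the transition state is early.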